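In `c1ccc([N+:9](=[CH2:6])[O-:4])cc1.C/[CH:8]=[CH:7]\CC#N>>C[C@@H:8]1[CH2:6][N:9](c2ccccc2)[O:4][C@@H:7]1CC#N`, N9 carries a formal positive charge and a phenyl ring beside O4 and the methylene carbon C6, O4 carries a formal negative charge, C8 carries a methyl group, and C7 carries a methylene that leads on to a cyano group. The step drawn here, read from left to right, is a 1,3-dipolar cycloaddition of a nitrone to an alkene. The new bonds are C6-C8 and O4-C7, while C6-N9 and C8-C7 each drop to a single bond.

The forecaster reasoned that the electronic demand would be weak. The cyano group should lower the accepting orbital of the alkene only modestly, because a methylene separates it from the alkene. The methyl group should slightly raise the donor character of C8. The forecaster thought that the phenyl ring would make the dipole somewhat less reactive. Substitution on both alkene carbons should raise the barrier relative to a terminal alkene. The forecaster argued that trading two pi bonds for two sigma bonds should release much energy. The new ring with its adjacent cis substituents and the lost conjugation of the nitrone with the phenyl ring should temper that release.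

From here on, energies are given in electronic energy at ωB97M-V/def2-TZVP//B3LYP-D3(BJ)/def2-SVP in the gas phase and a barrier is counted from the separated molecules, unless something else is named. This step's numbers are for its endo transition state, which lies above the exo one. The calculation places the saddle point at a barrier of 9.6 kcal/mol in electronic energy above the separated molecules at ωB97M-V/def2-TZVP//B3LYP-D3(BJ)/def2-SVP in the gas phase. On the height of this saddle point, the blind forecast of 18.5 kcal/mol for the barrier in electronic energy above the separated molecules at ωB97M-V/def2-TZVP//B3LYP-D3(BJ)/def2-SVP in the gas phase proved 8.9 kcal/mol too high. Zero-point energy comes next, with a barrier of 11.2 kcal/mol in electronic energy with zero-point energy above the separated molecules at ωB97M-V/def2-TZVP//B3LYP-D3(BJ)/def2-SVP in the gas phase. Enthalpy brings a barrier of 10.6 kcal/mol in enthalpy above the separated molecules at ωB97M-V/def2-TZVP//B3LYP-D3(BJ)/def2-SVP in the gas phase. The harmonic free energy brings a barrier of 24.4 kcal/mol in free energy (harmonic, 1 atm) above the separated molecules at ωB97M-V/def2-TZVP//B3LYP-D3(BJ)/def2-SVP in the gas phase. The treatment of low modes after Grimme gives each vibration an entropy between that of a harmonic oscillator and that of a free rotor, closer to the rotor the softer the vibration, while zero-point energy and enthalpy stay harmonic. With that treatment the saddle point stands at a barrier of 25.2 kcal/mol in free energy (low modes after Grimme, 1 atm) above the separated molecules at ωB97M-V/def2-TZVP//B3LYP-D3(BJ)/def2-SVP in the gas phase. The molar standard state brings a barrier of 22.6 kcal/mol in free energy (harmonic, 1 M) above the separated molecules at ωB97M-V/def2-TZVP//B3LYP-D3(BJ)/def2-SVP in the gas phase, and with the Grimme treatment a barrier of 23.4 kcal/mol in free energy (low modes after Grimme, 1 M) above the separated molecules at ωB97M-V/def2-TZVP//B3LYP-D3(BJ)/def2-SVP in the gas phase.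

The complex of the two partners offers a second zero for the count. Counted from the complex of the two partners the barrier in electronic energy at B3LYP-D3(BJ)/def2-SVP in the gas phase is 9.3 kcal/mol higher than counted from the separated molecules. One caution: in a basis of this size each partner borrows the other's basis functions once the two are close, which lowers the complex and the transition state by a few kcal/mol against the separated molecules (basis-set superposition). The same saddle point also has its own set of values from this second zero. The first of them is a barrier of 16.9 kcal/mol in electronic energy above the complex of the two partners at ωB97M-V/def2-TZVP//B3LYP-D3(BJ)/def2-SVP in the gas phase. Enthalpy brings a barrier of 16.5 kcal/mol in enthalpy above the complex of the two partners at ωB97M-V/def2-TZVP//B3LYP-D3(BJ)/def2-SVP in the gas phase. The harmonic free energy comes to a barrier of 20.9 kcal/mol in free energy (harmonic, 1 atm) above the complex of the two partners at ωB97M-V/def2-TZVP//B3LYP-D3(BJ)/def2-SVP in the gas phase. The Grimme treatment comes to a barrier of 19.5 kcal/mol in free energy (low modes after Grimme, 1 atm) above the complex of the two partners at ωB97M-V/def2-TZVP//B3LYP-D3(BJ)/def2-SVP in the gas phase.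

The step leads to the ring. The path closes with a reaction energy of -32.5 kcal/mol in electronic energy between the minima at the two ends of the path at ωB97M-V/def2-TZVP//B3LYP-D3(BJ)/def2-SVP in the gas phase. Its ends show a reaction energy of -28.3 kcal/mol in electronic energy between the minima at the two ends of the path at B3LYP-D3(BJ)/def2-SVP in the gas phase. The two sides show a reaction energy of -40.2 kcal/mol in electronic energy between the separate, relaxed molecules of the two sides at ωB97M-V/def2-TZVP//B3LYP-D3(BJ)/def2-SVP in the gas phase. The blind forecast of -25.0 kcal/mol for the reaction energy in electronic energy between the separate, relaxed molecules of the two sides at ωB97M-V/def2-TZVP//B3LYP-D3(BJ)/def2-SVP in the gas phase proved 15.2 kcal/mol too high.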